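In `COC(=O)[C:4]#[N+:3][N-:9]C.CC(=O)OCC[C:2]#[CH:5]>>COC(=O)[c:4]1[n:3][n:9](C)[cH:5][c:2]1CCOC(C)=O`, C4 carries a methyl ester and is bonded to N3, while N9 carries a methyl group. C2 carries a two-carbon chain that ends in an acetate, and C5 carries a hydrogen. The bonds C4-C2 and N9-C5 form in this step. The product ring has five members, two of them adjacent nitrogens.

As drawn, from left to right, this step is a 1,3-dipolar cycloaddition of a nitrile imine to an alkyne.

What should such a pair do? The forecaster reasoned that a nitrile imine would be a high-energy species and would add readily to an unactivated alkyne. The forecaster thought the ester would make C4 the electrophilic end, and took this to suit bonding to C2, probably mistakenly, since the terminal C5 is usually the more nucleophilic carbon of such an alkyne. It judged that the chain on C2 beside the ester on C4 would place this path somewhat above the simplest approach. The forecaster argued that two new sigma bonds and a new aromatic ring would outweigh the two lost pi bonds. It expected a strongly downhill step because the nitrile imine should be so unstable.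

How high is the saddle point? Barriers are counted from the separated molecules; unless something else is named they are given in electronic energy, in the gas phase, at ωB97M-V/def2-TZVP//B3LYP-D3(BJ)/def2-SVP. The calculation arrives at a barrier in electronic energy above the separated molecules at ωB97M-V/def2-TZVP//B3LYP-D3(BJ)/def2-SVP in the gas phase that comes to 6.2 kcal/mol. The blind forecast of 13.0 kcal/mol for the barrier in electronic energy above the separated molecules at ωB97M-V/def2-TZVP//B3LYP-D3(BJ)/def2-SVP in the gas phase was 6.8 kcal/mol too high.

What do the other kinds of energy make of the same saddle point? Zero-point energy is the vibrational energy that a molecule keeps even in its lowest state. With this term comes a barrier in electronic energy with zero-point energy above the separated molecules at ωB97M-V/def2-TZVP//B3LYP-D3(BJ)/def2-SVP in the gas phase that comes to 7.6 kcal/mol. Enthalpy gives a barrier in enthalpy above the separated molecules at ωB97M-V/def2-TZVP//B3LYP-D3(BJ)/def2-SVP in the gas phase that comes to 6.9 kcal/mol. Free energy in the harmonic treatment brings a barrier in free energy (harmonic, 1 atm) above the separated molecules at ωB97M-V/def2-TZVP//B3LYP-D3(BJ)/def2-SVP in the gas phase that comes to 22.6 kcal/mol. Free energy with low modes after Grimme brings a barrier in free energy (low modes after Grimme, 1 atm) above the separated molecules at ωB97M-V/def2-TZVP//B3LYP-D3(BJ)/def2-SVP in the gas phase that comes to 22.5 kcal/mol. For the harmonic treatment, a change of standard state yields a barrier in free energy (harmonic, 1 M) above the separated molecules at ωB97M-V/def2-TZVP//B3LYP-D3(BJ)/def2-SVP in the gas phase that comes to 20.7 kcal/mol. For the low modes after Grimme, the same change yields a barrier in free energy (low modes after Grimme, 1 M) above the separated molecules at ωB97M-V/def2-TZVP//B3LYP-D3(BJ)/def2-SVP in the gas phase that comes to 20.6 kcal/mol.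

From where is the climb counted? The two molecules also form a complex at the reactant end of the path, and that minimum is a starting point of its own. Counted from it, the calculation has a barrier in electronic energy above the complex of the two partners at ωB97M-V/def2-TZVP//B3LYP-D3(BJ)/def2-SVP in the gas phase that comes to 13.3 kcal/mol. The same complex carries a barrier in free energy (low modes after Grimme, 1 atm) above the complex of the two partners at ωB97M-V/def2-TZVP//B3LYP-D3(BJ)/def2-SVP in the gas phase that comes to 15.2 kcal/mol. Counted from the complex of the two partners the barrier in electronic energy at B3LYP-D3(BJ)/def2-SVP in the gas phase is 10.8 kcal/mol higher than counted from the separated molecules. The depth of the complex is no sharp number here: in a double-zeta basis close partners borrow each other's basis functions, and that lowers both the complex and the transition state by a few kcal/mol against the separated molecules.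

Where does the step lead? The path ends with a reaction energy of -108.7 kcal/mol in electronic energy between the minima at the two ends of the path at ωB97M-V/def2-TZVP//B3LYP-D3(BJ)/def2-SVP in the gas phase. The smaller basis shows a reaction energy of -105.0 kcal/mol in electronic energy between the minima at the two ends of the path at B3LYP-D3(BJ)/def2-SVP in the gas phase. The relaxed molecules show a reaction energy of -115.7 kcal/mol in electronic energy between the separate, relaxed molecules of the two sides at ωB97M-V/def2-TZVP//B3LYP-D3(BJ)/def2-SVP in the gas phase. The blind forecast of -79.0 kcal/mol for the reaction energy in electronic energy between the separate, relaxed molecules of the two sides at ωB97M-V/def2-TZVP//B3LYP-D3(BJ)/def2-SVP in the gas phase was 36.7 kcal/mol too high.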